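Let us begin with what the drawing gives us. We have `COc1ccc([C:5]2=[CH:6][C:8](=O)[C@@H:7]2F)cc1`, a four-membered ring made of C5, C6, C8 and C7. C5 carries the aryl group with its methoxy substituent and is double-bonded to C6, which carries a hydrogen. C8 is the carbonyl carbon. C7 is bonded to C8 and C5 and carries the fluorine and a hydrogen. Both paths leave from this one structure, and on both we write the same changes. C8-C7 breaks and the ring opens. C8-C6 rises to a double bond, C5-C7 rises to a double bond, and C6-C5 drops to a single bond. That leaves an open chain with a ketene end at C8.

Now we write the two paths out. One is `COc1ccc([C:5]2=[CH:6][C:8](=O)[C@@H:7]2F)cc1>>COc1ccc(/[C:5]([CH:6]=[C:8]=O)=[CH:7]\F)cc1`, and the other is `COc1ccc([C:5]2=[CH:6][C:8](=O)[C@@H:7]2F)cc1>>COc1ccc(/[C:5]([CH:6]=[C:8]=O)=[CH:7]/F)cc1`. The fork lies in the geometry at C5-C7 alone. In the Z-alkene, the fluorine and the aryl group share one side of the C5-C7 double bond. In the E-alkene, the fluorine lies opposite the aryl group, next to the arm that ends in C8.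

What can we make of this fork from the structures alone? The forecaster reasoned that C7 would rotate in opposite senses on the two paths. It reasoned that the fluorine would swing outward on the way to the Z-alkene and inward on the way to the E-alkene. The forecaster argued that an inward fluorine would push its filled orbitals into the occupied orbital of the breaking bond. It thought that an outward fluorine would keep its lone pairs clear of that orbital. The forecaster expected that the Z-alkene path would have the lower barrier. The forecaster also guessed a figure for the gap between the two barriers.

Energies are given in electronic energy at ωB97M-V/def2-TZVP//B3LYP-D3(BJ)/def2-SVP in the gas phase, unless something else is named, and a barrier is counted from the reactant at its lowest located minimum. The blind forecast that the Z-alkene path would have the lower barrier holds: the barrier in electronic energy above the reactant at its lowest located minimum at ωB97M-V/def2-TZVP//B3LYP-D3(BJ)/def2-SVP in the gas phase on the Z-alkene path, 26.3 kcal/mol, is lower than that on the E-alkene path, 37.3 kcal/mol. As for the size of that gap, the blind forecast of 8.0 kcal/mol for the gap by which the Z-alkene path would lie below the other, both barriers taken in electronic energy above the reactant at its lowest located minimum at ωB97M-V/def2-TZVP//B3LYP-D3(BJ)/def2-SVP in the gas phase, came out 3.0 kcal/mol too small. With both barriers now on the board, the barrier in electronic energy above the reactant at its lowest located minimum at ωB97M-V/def2-TZVP//B3LYP-D3(BJ)/def2-SVP in the gas phase of the E-alkene path lies 11.0 kcal/mol above that of the Z-alkene path. The Z-alkene path is favoured over the E-alkene path, of the paths computed.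

Now we walk to each transition state and look at the breaking bond. By bond order is meant the Wiberg bond order in the IAO basis, at B3LYP-D3(BJ)/def2-SVP. On the Z-alkene path, C8-C7 has covered 58% of the way to its product bond order at the Z-alkene transition state. On the E-alkene path, C8-C7 has covered 59% of the way to its product bond order at the E-alkene transition state. Setting the two saddle points side by side, the share of its change in bond order that C8-C7 has made at the Z-alkene transition state, 58%, and that at the E-alkene transition state, 59%, are about the same. The transition state is central in both paths.

We look once more at the two saddle points, this time on the geometry's own footing, and there the barrier in electronic energy above the reactant at its lowest located minimum at B3LYP-D3(BJ)/def2-SVP in the gas phase on the E-alkene path, 34.2 kcal/mol, is higher than that on the Z-alkene path, 22.6 kcal/mol. Finally we turn to the two products, where the reaction energy in electronic energy between the separate, relaxed molecules of the two sides at ωB97M-V/def2-TZVP//B3LYP-D3(BJ)/def2-SVP in the gas phase on the Z-alkene path, 3.9 kcal/mol, is higher than that on the E-alkene path, 1.6 kcal/mol.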